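`N#CC/[CH:8]=[CH:9]/[CH2:3][O:2][CH:1]=[CH2:4]>>N#CC[C@@H:8]([CH2:4][CH:1]=[O:2])[CH:9]=[CH2:3]`

`CC(C)(C)O/[CH:8]=[CH:9]/[CH2:3][O:2][CH:1]=[CH2:4]>>CC(C)(C)O[C@@H:8]([CH2:4][CH:1]=[O:2])[CH:9]=[CH2:3]`

The pair shown is made of two reactions of a single class: from left to right as drawn, a Claisen-type [3,3]-sigmatropic rearrangement of an allyl vinyl or allyl aryl ether, sulfide or amine each time.

One group separates the two structures: C8 bears a cyanomethyl group in the cyanomethyl member and a tert-butoxy group in the tert-butoxy member. On the left-hand side of each reaction stands an open-chain ether, in which O2 links a vinyl unit, C1 and C4, to an allyl chain running from C3 through C9 to C8, with carbon-carbon double bonds at C4-C1 and C9-C8. On the right-hand side stands an open-chain aldehyde with a terminal vinyl unit, C9 and C3, on the branching carbon C8, and with C4 linking C8 to the aldehyde carbon C1. In both reactions, C4-C8 is the new bond and O2-C3 is lost. C1-O2 rises to a double bond, as does C3-C9, while C4-C1 and C9-C8 each drop to a single bond. The varied group stands on C8 on both sides, directly on an atom whose bonds change: the cyanomethyl group is attached through its methylene carbon, the tert-butoxy group through its oxygen.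

Either member's reaction energy is a difference between the reactant and the product, each at its lowest located minimum: right-hand side less left-hand side; the level B3LYP-D3(BJ)/def2-SVP and electronic energy are common to the four reaction energies; two reaction energies within 1.0 kcal/mol of each other are too close to call; otherwise the more negative one is named as the lower; the structures of reactants and products were optimised once, in the gas phase, and both media use them.

In the gas phase the cyanomethyl member shows a reaction energy of -17.5 kcal/mol, the tert-butoxy member one of -12.6 kcal/mol; the two differ by 4.9 kcal/mol, with the cyanomethyl member the lower.

For the reaction energy in a conductor-like polarizable continuum model of toluene the calculation returns -17.5 kcal/mol for the cyanomethyl member and -12.5 kcal/mol for the tert-butoxy member: a difference of 5.0 kcal/mol, and the cyanomethyl member lies lower.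

Subtracting the cyanomethyl member's reaction energy from the tert-butoxy member's gives the energy of a formal exchange: the tert-butoxy member's reaction forwards, the cyanomethyl member's backwards.

On going from the gas phase to the conductor-like model of toluene the reaction energy of the cyanomethyl member shifts by 0.0 kcal/mol, the one of the tert-butoxy member by +0.1 kcal/mol: the difference goes from +4.9 kcal/mol to +5.0 kcal/mol, a change of 0.1 kcal/mol.

In this class, where 1,477 pairs of 1,515 reactions are counted, the median shift of a reaction energy is 0.6 kcal/mol in size, the median change of a difference 0.3 kcal/mol; eight in ten differences change by 0.6 kcal/mol or less; for the 1,083 pairs that can be ranked in the gas phase, the ranking in the conductor-like model of toluene is the same in 1,015, reversed in none and too close to call in 68; that count includes this pair.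

If a further pair from the class is to be judged, no correction is applied: the difference in the gas phase is taken over in the conductor-like model of toluene, and eight times out of ten that misses by 0.6 kcal/mol or less; the ranking is kept in 1,015 of 1,083 ranked pairs; for a single reaction energy the median shift is 0.6 kcal/mol, two times the difference's 0.3 kcal/mol or more; the 0.6 kcal/mol reflects how the differences scatter, not how accurate the continuum model is.

Carried over unchanged, this pair's difference would be off by 0.1 kcal/mol, within the 0.6 kcal/mol allowed; the cyanomethyl member stays the lower member, in the gas phase and in the conductor-like model of toluene.

How often such an estimate holds was counted on some computed cases of the class; for further cases it may hold less often.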